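`C/[N:7]=[N+:5](\C)[N-:9]C(=O)C(F)(F)F.Br[C:2]#[CH:3]>>C[N:7]1[N:5](C)[N:9](C(=O)C(F)(F)F)[CH:3]=[C:2]1Br`

`C/[N:7]=[N+:5](\C)[N-:9]c1ccc(F)cc1.Br[C:2]#[CH:3]>>C[N:7]1[N:5](C)[N:9](c2ccc(F)cc2)[CH:3]=[C:2]1Br`

The two reactions shown share their class: either one, taken from left to right as drawn, is a 1,3-dipolar cycloaddition of an azimine to an alkyne.

Same in the trifluoroacetyl member and the 4-fluorophenyl member: the alkyne partner, with bromine on C2 and hydrogen on C3, and the three-nitrogen chain N7, N5, N9 of the azimine. Each left-hand side is two separate molecules, azimine and alkyne. N7 carries a methyl group and a double bond to N5. N5 carries a methyl group and a formal plus charge. N9 carries a formal minus charge and is joined to N5 by a single bond. C2-C3 is a triple bond.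

Each right-hand side is one neutral molecule, a five-membered ring of N7, N5, N9, C3 and C2. Two bonds are new: N7-C2 and N9-C3. Nothing drawn as a bond on the left is gone from the right, but N7-N5 drops to a single bond, C2-C3 is now a double bond, and the two formal charges are gone.

The one changed group sits on N9. In the trifluoroacetyl member, N9 carries a carbonyl carbon that bears a trifluoromethyl group. In the 4-fluorophenyl member, N9 carries a carbon of a benzene ring, with fluorine at the opposite ring position. On the left-hand side the group stands on the chain end N9; on the right-hand side it stands on that same atom, now a ring atom bonded to C3. The fluorine atoms of each group are further off, bonded to no atom whose bonds change.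

Lower means further towards the negative; at 1.0 kcal/mol or less apart, two reaction energies are too close to call; both reaction energies are defined alike: the difference between the separate, relaxed molecules of the two sides, with the left-hand side subtracted; structures are not part of the comparison: reactants and products are those of B3LYP-D3(BJ)/def2-SVP, and so are the harmonic frequencies; only the kind of energy changes; level and medium stay B3LYP-D3(BJ)/def2-SVP and the gas phase; free energy is meant at 298.15 K, with each molecule as an ideal gas at 1 atm; a product that is one molecule has less free motion than the two reactants had, and only the free energy counts that loss of entropy.

In electronic energy, -69.0 kcal/mol is computed as the reaction energy of the trifluoroacetyl member, -59.9 kcal/mol as that of the 4-fluorophenyl member: a difference of 9.1 kcal/mol, and the trifluoroacetyl member lies lower.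

The reaction energies in free energy are -52.0 kcal/mol (the trifluoroacetyl member) and -44.7 kcal/mol (the 4-fluorophenyl member); the trifluoroacetyl member's reaction energy is the lower of the two, by 7.3 kcal/mol.

Run the 4-fluorophenyl member's reaction forwards and the trifluoroacetyl member's backwards, on paper: the energy of that exchange is the 4-fluorophenyl member's reaction energy less the trifluoroacetyl member's.

As the kind of energy changes, the trifluoroacetyl member's reaction energy shifts by +17.0 kcal/mol, the 4-fluorophenyl member's by +15.2 kcal/mol; with its sign, the difference is +9.1 kcal/mol before and +7.3 kcal/mol after the change, 1.8 kcal/mol apart.

Within the class (570 counted pairs from 377 reactions), a pair's difference changes by a median of 0.7 kcal/mol, against 17.1 kcal/mol for a reaction energy alone, both as sizes; in eight pairs out of ten the change is 1.3 kcal/mol or less; a lower member can be named in electronic energy in 447 pairs: in free energy the same member is lower in 418, the other in 1, and the call is too close in 28; this pair was itself counted.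

If the pair is a new one of this class, the difference in electronic energy is kept as the estimate in free energy, with 1.3 kcal/mol either way covering eight cases out of ten; the lower member stays the lower in 418 of 447 pairs that can be ranked; for a single reaction energy the median shift is 17.1 kcal/mol, two times the difference's 0.7 kcal/mol or more; whether the harmonic treatment is right in itself, these counts do not say.

The rule, applied to this pair, misses by 1.8 kcal/mol, outside the 1.3 kcal/mol allowed; in electronic energy as in free energy, the lower reaction energy belongs to the trifluoroacetyl member.

How often such an estimate holds was counted on some computed cases of the class; for further cases it may hold less often.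

With the geometries unchanged, a better level, ωB97M-V/def2-TZVP, gives electronic reaction energies of -66.3 kcal/mol for the trifluoroacetyl member and -61.4 kcal/mol for the 4-fluorophenyl member.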